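Two bonds have to be made in `C[CH:7]=[N+:4]=[N-:9].CC/[CH:2]=[CH:8]/C>>CC[C@@H:2]1[C@H:7](C)[N:4]=[N:9][C@H:8]1C`: C7-C2, a new bond, and N9-C8, a new bond. Neither of the remaining bonds in the reacting unit is cut outright in the drawing: C7-N4 drops to a single bond, and C2-C8 drops to a single bond. As drawn, from left to right, this step is a 1,3-dipolar cycloaddition of a diazo compound to an alkene. The two ends of the diazo unit, C7 and N9, are the atoms that attach to the alkene, while N4 stays between them. C7 carries a methyl group, C2 an ethyl group and C8 a methyl group. At the saddle point the reacting atoms C7, N4, N9, C8 and C2 form a ring of five atoms.

This discussion concerns that one saddle point. It and the minima on both sides were optimised at B3LYP-D3(BJ)/def2-SVP in the gas phase, and every other level named below is a single point on that set of geometries. How high is the barrier at the geometry's own level? What do the other levels give for it, and for the reaction energy? How large is each shift against the geometry's own level, and in which direction?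

For what comes, unless something else is named, barriers are counted from the separated molecules and given in electronic energy, in the gas phase, at B3LYP-D3(BJ)/def2-SVP. The starting value is a barrier that comes to 13.1 kcal/mol above the separated molecules, in electronic energy at B3LYP-D3(BJ)/def2-SVP in the gas phase. The same functional and basis set, with the dispersion term taken off, yield a barrier that comes to 21.2 kcal/mol above the separated molecules, in electronic energy at B3LYP/def2-SVP//B3LYP-D3(BJ)/def2-SVP in the gas phase. A change of basis set with the dispersion term restored brings a barrier that comes to 11.8 kcal/mol above the separated molecules, in electronic energy at B3LYP-D3(BJ)/6-31G(d)//B3LYP-D3(BJ)/def2-SVP in the gas phase. A second functional on that basis set gives a barrier that comes to 14.6 kcal/mol above the separated molecules, in electronic energy at M06-2X/6-31G(d)//B3LYP-D3(BJ)/def2-SVP in the gas phase. A third functional, on the geometry's basis set, comes out with a barrier that comes to 16.1 kcal/mol above the separated molecules, in electronic energy at ωB97X-D/def2-SVP//B3LYP-D3(BJ)/def2-SVP in the gas phase. That third functional on one further basis set yields a barrier that comes to 16.4 kcal/mol above the separated molecules, in electronic energy at ωB97X-D/6-311+G(d,p)//B3LYP-D3(BJ)/def2-SVP in the gas phase.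

Now the reaction energies, in the same sequence of levels. The step starts from a -34.4 kcal/mol reaction energy between the separate, relaxed molecules of the two sides, in electronic energy at B3LYP-D3(BJ)/def2-SVP in the gas phase. Next in the sequence stands a -26.3 kcal/mol reaction energy between the separate, relaxed molecules of the two sides, in electronic energy at B3LYP/def2-SVP//B3LYP-D3(BJ)/def2-SVP in the gas phase. The change of basis set brings a -37.9 kcal/mol reaction energy between the separate, relaxed molecules of the two sides, in electronic energy at B3LYP-D3(BJ)/6-31G(d)//B3LYP-D3(BJ)/def2-SVP in the gas phase. With the second functional the step shows a -44.1 kcal/mol reaction energy between the separate, relaxed molecules of the two sides, in electronic energy at M06-2X/6-31G(d)//B3LYP-D3(BJ)/def2-SVP in the gas phase. The third functional gives a -42.1 kcal/mol reaction energy between the separate, relaxed molecules of the two sides, in electronic energy at ωB97X-D/def2-SVP//B3LYP-D3(BJ)/def2-SVP in the gas phase. Its last entry is a -41.3 kcal/mol reaction energy between the separate, relaxed molecules of the two sides, in electronic energy at ωB97X-D/6-311+G(d,p)//B3LYP-D3(BJ)/def2-SVP in the gas phase.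

The shifts of the barrier remain, taken in the same sequence. The dispersion term comes first: at B3LYP-D3(BJ)/def2-SVP, in electronic energy, the D3(BJ) dispersion term lowers the barrier, counted from the separated molecules, by 8.1 kcal/mol. For the change of basis set, with B3LYP-D3(BJ)/def2-SVP as the reference, B3LYP-D3(BJ)/6-31G(d)//B3LYP-D3(BJ)/def2-SVP gives a barrier, counted from the separated molecules, that is 1.3 kcal/mol lower, in electronic energy in the gas phase. For the second functional, with B3LYP-D3(BJ)/def2-SVP as the reference, M06-2X/6-31G(d)//B3LYP-D3(BJ)/def2-SVP gives a barrier, counted from the separated molecules, that is 1.5 kcal/mol higher, in electronic energy in the gas phase. For the third functional on the geometry's basis set, with B3LYP-D3(BJ)/def2-SVP as the reference, ωB97X-D/def2-SVP//B3LYP-D3(BJ)/def2-SVP gives a barrier, counted from the separated molecules, that is 3.0 kcal/mol higher, in electronic energy in the gas phase. For that functional on the further basis set, with B3LYP-D3(BJ)/def2-SVP as the reference, ωB97X-D/6-311+G(d,p)//B3LYP-D3(BJ)/def2-SVP gives a barrier, counted from the separated molecules, that is 3.3 kcal/mol higher, in electronic energy in the gas phase.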